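Student: How high is the barrier of this rearrangement, and what does each level say about it?

Tutor: Start with the structure as drawn, `C[C@:3](c1ccoc1)([CH2:1][CH:7]=[CH2:9])[CH:4]=[CH2:6]`. C3 is a quaternary carbon. It bears a methyl group, a furan ring attached through one of its carbons, a vinyl group made of C4 and C6, and an allyl group made of C1, C7 and C9. The six labelled carbons therefore make a chain with a double bond at each end, C6 to C4 to C3 to C1 to C7 to C9.

Now read the product, `C/[C:3](c1ccoc1)=[CH:4]\[CH2:6][CH2:9][CH:7]=[CH2:1]`. The two chain ends are joined: C9-C6 forms. The link in the middle, C1-C3, breaks. C3-C4 rises to a double bond, and it carries the methyl group and the furan ring on C3. C7-C1 rises to a double bond as well. C4-C6 drops to a single bond, and C9-C7 drops to a single bond. At the saddle point the reacting atoms form a ring of six atoms, in a chair shape.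

The structures were optimised at B3LYP-D3(BJ)/def2-SVP, and each of the other levels is a single point on them. What barrier does each level give? What does each give for the reaction energy? By how much does each barrier differ from that of the geometry's own level?

A convention comes before any energy: what follows is electronic energy at B3LYP-D3(BJ)/def2-SVP in the gas phase wherever nothing else is named, with each barrier counted from the reactant at its lowest located minimum.

For the climb to the saddle point, on the geometries optimised at B3LYP-D3(BJ)/def2-SVP, the saddle point's and those of the minima on both sides, the barrier in electronic energy above the reactant at its lowest located minimum in the gas phase comes to 28.6 kcal/mol at B3LYP-D3(BJ)/def2-SVP, 28.3 kcal/mol at B3LYP-D3(BJ)/6-31G(d), 28.3 kcal/mol at B3LYP-D3(BJ)/def2-TZVP, 34.1 kcal/mol at M06-2X/def2-TZVP, 30.4 kcal/mol at PBE0-D3(BJ)/def2-TZVP and 36.8 kcal/mol at ωB97X-D/def2-SVP.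

Next, the reaction energies. The geometry's own level yields a -6.4 kcal/mol reaction energy in electronic energy between the separate, relaxed molecules of the two sides at B3LYP-D3(BJ)/def2-SVP in the gas phase. With the second basis set the result is a -6.4 kcal/mol reaction energy in electronic energy between the separate, relaxed molecules of the two sides at B3LYP-D3(BJ)/6-31G(d)//B3LYP-D3(BJ)/def2-SVP in the gas phase. With the third it is a -6.0 kcal/mol reaction energy in electronic energy between the separate, relaxed molecules of the two sides at B3LYP-D3(BJ)/def2-TZVP//B3LYP-D3(BJ)/def2-SVP in the gas phase. The next level has a -4.2 kcal/mol reaction energy in electronic energy between the separate, relaxed molecules of the two sides at M06-2X/def2-TZVP//B3LYP-D3(BJ)/def2-SVP in the gas phase. Then comes a -6.1 kcal/mol reaction energy in electronic energy between the separate, relaxed molecules of the two sides at PBE0-D3(BJ)/def2-TZVP//B3LYP-D3(BJ)/def2-SVP in the gas phase. The remaining level has a -5.1 kcal/mol reaction energy in electronic energy between the separate, relaxed molecules of the two sides at ωB97X-D/def2-SVP//B3LYP-D3(BJ)/def2-SVP in the gas phase.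

Now the shifts of the barrier, in the same order. Going from B3LYP-D3(BJ)/def2-SVP to B3LYP-D3(BJ)/6-31G(d)//B3LYP-D3(BJ)/def2-SVP, in electronic energy in the gas phase, moves the barrier, counted from the reactant at its lowest located minimum, by 0.3 kcal/mol, which counts as about the same. Going from B3LYP-D3(BJ)/def2-SVP to B3LYP-D3(BJ)/def2-TZVP//B3LYP-D3(BJ)/def2-SVP, in electronic energy in the gas phase, moves the barrier, counted from the reactant at its lowest located minimum, by 0.3 kcal/mol, which counts as about the same. Going from B3LYP-D3(BJ)/def2-SVP to M06-2X/def2-TZVP//B3LYP-D3(BJ)/def2-SVP, in electronic energy in the gas phase, raises the barrier, counted from the reactant at its lowest located minimum, by 5.5 kcal/mol. Going from B3LYP-D3(BJ)/def2-SVP to PBE0-D3(BJ)/def2-TZVP//B3LYP-D3(BJ)/def2-SVP, in electronic energy in the gas phase, raises the barrier, counted from the reactant at its lowest located minimum, by 1.8 kcal/mol. Going from B3LYP-D3(BJ)/def2-SVP to ωB97X-D/def2-SVP//B3LYP-D3(BJ)/def2-SVP, in electronic energy in the gas phase, raises the barrier, counted from the reactant at its lowest located minimum, by 8.2 kcal/mol.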